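`FC(c1ccc(cc1)-c1ccc(C(N([C@H]2CCN(C(=O)N3CC[C@H](C3)[N:5]([C@H:4]3[CH2:7][CH2:8][C@@H:3]([CH2:2][CH2:6]3)[CH3:1])C)C2)C)=O)cc1)(F)F`

The part that moves is the carbon ring C3-C8-C7-C4-C6-C2, shown here in its whole molecule: `FC(c1ccc(cc1)-c1ccc(C(N([C@H]2CCN(C(=O)N3CC[C@H](C3)[N:5]([C@H:4]3[CH2:7][CH2:8][C@@H:3]([CH2:2][CH2:6]3)[CH3:1])C)C2)C)=O)cc1)(F)F`. No bond forms or breaks: this is a cyclohexane ring leaving its chair. C3 carries the methyl group C1, and C4, straight across the ring, carries N5. N5 is an amine nitrogen with its own methyl group and a pyrrolidine ring; from that ring a urea leads to a second pyrrolidine, then through a methylated amide to a biphenyl ending in a trifluoromethyl group. All of that hangs from C4 through N5, while C3 holds its methyl group alone. The source of the energies and structures is OrbMol v2, a neural network potential. The drawing leaves several things open. How do C1 and N5 stand on the ring at the start? What shape does the ring reach? How deep is its puckering along the way? What does the climb cost, and where does the step end? In the chair, C1 on C3 is equatorial and N5 on C4 is equatorial. A chair lies at the start and a twist-boat at the end. The potential was trained to match ωB97M-V/def2-TZVPD. At the transition state the ring's puckering amplitude comes to 0.58 Å; it is 0.57 Å in the chair and 0.78 Å in the twist-boat. Counting starts at the first minimum, in gas-phase electronic energy. The ring makes a climb of 10.6 kcal/mol to the saddle point. The barrier is that of one starting conformer. The step ends 6.2 kcal/mol above its start. The twist-boat then faces a barrier of 4.4 kcal/mol for the way back. This is the first leg of a ring inversion; the way on to the other chair was not computed.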